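`Cl[C:1]#[N+:8][O-:7].C[C:3](c1ccc(OC(F)(F)F)cc1)=[S:6]`

Five atoms make up the ring in which the bonds change, C1, N8, O7, C3 and S6, and the reaction as drawn is `Cl[C:1]#[N+:8][O-:7].C[C:3](c1ccc(OC(F)(F)F)cc1)=[S:6]>>C[C@:3]1(c2ccc(OC(F)(F)F)cc2)[O:7][N:8]=[C:1](Cl)[S:6]1`. As drawn, from left to right, this step is a 1,3-dipolar cycloaddition of a nitrile oxide to a thiocarbonyl group. Partner A is `[O-:7][N+:8]#[C:1]Cl`, which bears C1, O7 and N8, and partner B is `C[C:3](=[S:6])c1ccc(OC(F)(F)F)cc1`, which bears C3 and S6.

What do the structures settle? C1 carries the chlorine and is drawn with a triple bond to N8, which holds the formal positive charge; O7 on N8 holds the formal negative charge. C3 carries a methyl group and a benzene ring with a trifluoromethoxy group in the para position, and is drawn with a double bond to S6. Two bonds form: C1-S6 and O7-C3. In the product, S6-C3 is drawn as a single bond and C1-N8 as a double bond.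

What the drawing leaves open comes next. Do the bonds change in a single passage, or does an intermediate stand on the way? Along the path the bonds change in one stage. Which of the two new bonds starts to change first? Along the path C1-S6 changes before O7-C3.

How long are the new bonds at the saddle point? The optimised structure has lengths of 2.47 Å for C1-S6 and 2.55 Å for O7-C3 at the transition state. The closed ring has C1-S6 at 1.77 Å at the product end of the path and O7-C3 at 1.43 Å. Bond order is the second measure of how far each has come. By bond order is meant the Wiberg bond order in the IAO basis, by charge the IAO charge, at B3LYP-D3(BJ)/def2-SVP. C1-S6 has made 23% of its change in bond order at the transition state, and O7-C3 has made 14% of its change in bond order. The two forming bonds have made 19% of their change in bond order on average. Where does that place the saddle point between the two ends? This is an early transition state.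

Energies have to be asked for separately. The level is ωB97M-V/def2-TZVP//B3LYP-D3(BJ)/def2-SVP in the gas phase and the energies are given in electronic energy, unless something else is named; a barrier is counted from the complex of the two partners. What does it cost to bend each partner into shape? The electronic distortion energy of partner A at B3LYP-D3(BJ)/def2-SVP in the gas phase, 8.8 kcal/mol, is larger than that of partner B, 1.1 kcal/mol. What do the bent partners gain from each other? The calculation gives an electronic interaction energy of -12.4 kcal/mol between the two distorted partners at the transition state at B3LYP-D3(BJ)/def2-SVP in the gas phase.

How high is the climb? The computed path has a 9.1 kcal/mol barrier in electronic energy above the complex of the two partners at ωB97M-V/def2-TZVP//B3LYP-D3(BJ)/def2-SVP in the gas phase. And where does the step end? It ends with a reaction energy of -48.0 kcal/mol in electronic energy between the minima at the two ends of the path at ωB97M-V/def2-TZVP//B3LYP-D3(BJ)/def2-SVP in the gas phase.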